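I start with the drawing: `C[c:8]1[n:7][n:2][cH:4][n:6][n:1]1.CS(=O)(=O)/[CH:10]=[CH:9]/C>>CS(=O)(=O)[C@H:10]1[C@H:4]2[N:2]=[N:7][C@:8](C)([N:1]=[N:6]2)[C@@H:9]1C`.

On the left stands a ring of six atoms, four nitrogens and two carbons. C8 carries a methyl group. C4 carries a hydrogen. Between these two carbons lie N7 and N2 along one path around the ring, and N1 and N6 along the other. The partner is an open chain. C10 carries the methylsulfonyl group and one hydrogen. C9 carries a methyl group and one hydrogen. C9 and C10 are joined by a double bond.

As drawn, from left to right, this step is a Diels-Alder reaction of an azine with an alkene.

Now the bonds. Two bonds form: C8-C9 and C4-C10. So the ring carbon with the methyl group meets the chain carbon with the methyl group, and the ring carbon with the hydrogen meets the chain carbon with the sulfonyl group. C9-C10 drops to a single bond. In the product, N1-N6 and N7-N2 are drawn as double bonds. C8 and C4 each have four neighbours there, and I read the product as two bridges of nitrogen and one bridge of carbon between them.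

That is what the drawing gives me. The rest is open. How high is the saddle point between these two sides? How far apart do the levels of theory stand on this one saddle point? And how far apart do they stand on the energy of the whole reaction?

The saddle point and the minima on both sides were optimised at B3LYP-D3(BJ)/def2-SVP. Every other level here is a single point on those geometries. For the energies, what follows is electronic energy at B3LYP-D3(BJ)/def2-SVP in the gas phase wherever nothing else is named, with each barrier counted from the separated molecules.

I begin with the geometry's own level, where the saddle point stands at an 11.2 kcal/mol barrier in electronic energy above the separated molecules at B3LYP-D3(BJ)/def2-SVP in the gas phase. The first single point puts it at a 25.4 kcal/mol barrier in electronic energy above the separated molecules at B3LYP/6-31G(d)//B3LYP-D3(BJ)/def2-SVP in the gas phase. The second brings a 24.6 kcal/mol barrier in electronic energy above the separated molecules at B3LYP/def2-SVP//B3LYP-D3(BJ)/def2-SVP in the gas phase. I move on to the third, with a 13.7 kcal/mol barrier in electronic energy above the separated molecules at M06-2X/6-311+G(d,p)//B3LYP-D3(BJ)/def2-SVP in the gas phase. The fourth gives a 17.8 kcal/mol barrier in electronic energy above the separated molecules at ωB97M-V/def2-TZVP//B3LYP-D3(BJ)/def2-SVP in the gas phase.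

Now the reaction energies, in the same order. The geometry's own level has a reaction energy of -21.4 kcal/mol in electronic energy between the separate, relaxed molecules of the two sides at B3LYP-D3(BJ)/def2-SVP in the gas phase. The first single point has a reaction energy of -8.2 kcal/mol in electronic energy between the separate, relaxed molecules of the two sides at B3LYP/6-31G(d)//B3LYP-D3(BJ)/def2-SVP in the gas phase. The second comes to a reaction energy of -8.8 kcal/mol in electronic energy between the separate, relaxed molecules of the two sides at B3LYP/def2-SVP//B3LYP-D3(BJ)/def2-SVP in the gas phase. The third yields a reaction energy of -23.7 kcal/mol in electronic energy between the separate, relaxed molecules of the two sides at M06-2X/6-311+G(d,p)//B3LYP-D3(BJ)/def2-SVP in the gas phase. The fourth ends on a reaction energy of -22.2 kcal/mol in electronic energy between the separate, relaxed molecules of the two sides at ωB97M-V/def2-TZVP//B3LYP-D3(BJ)/def2-SVP in the gas phase.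

Back to the saddle point. I take each single point in turn and ask how far its barrier stands from the geometry's own level. For the first, set against B3LYP-D3(BJ)/def2-SVP, B3LYP/6-31G(d)//B3LYP-D3(BJ)/def2-SVP raises the barrier, counted from the separated molecules, by 14.2 kcal/mol, both in electronic energy in the gas phase. For the second, set against B3LYP-D3(BJ)/def2-SVP, B3LYP/def2-SVP//B3LYP-D3(BJ)/def2-SVP raises the barrier, counted from the separated molecules, by 13.4 kcal/mol, both in electronic energy in the gas phase. For the third, set against B3LYP-D3(BJ)/def2-SVP, M06-2X/6-311+G(d,p)//B3LYP-D3(BJ)/def2-SVP raises the barrier, counted from the separated molecules, by 2.5 kcal/mol, both in electronic energy in the gas phase. For the fourth, set against B3LYP-D3(BJ)/def2-SVP, ωB97M-V/def2-TZVP//B3LYP-D3(BJ)/def2-SVP raises the barrier, counted from the separated molecules, by 6.6 kcal/mol, both in electronic energy in the gas phase.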